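What barrier and reaction energy does the step `Cl[C:4]1=[CH:9][CH:1]=[CH:8]C1.CCC(=O)/[CH:6]=[CH:2]\C>>CCC(=O)[C@H:6]1[C@@:4]2(Cl)C[C@H:8]([CH:1]=[CH:9]2)[C@H:2]1C` have at each level of theory available for its saddle point?

The bonds to be made are C4-C6 and C8-C2. C6-C2 drops to a single bond, C4-C9 drops to a single bond, C1-C8 drops to a single bond, and C9-C1 rises to a double bond. C4 carries the chlorine, C6 carries the propanoyl group and C2 carries the methyl group. In the product, C4, C6, C2, C8, C1 and C9 stand in a six-membered ring, and the methylene carbon bridges C4 and C8. The step drawn here, read from left to right, is a Diels-Alder reaction.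

The saddle point is exo, with the propanoyl carbonyl group s-cis to the reacting C6-C2 double bond, and the reacting atoms form a ring of six atoms there. This saddle point and the minima on both sides were optimised at B3LYP-D3(BJ)/def2-SVP in the gas phase. How high is the barrier at that level, and how much energy does the step release? What does each other level give on these same structures, and how far does each value lie from the first one?

Unless something else is named, barriers are counted from the separated molecules and given in electronic energy, in the gas phase, at B3LYP-D3(BJ)/def2-SVP. Computed on the optimised structures, the step has a barrier that comes to 9.9 kcal/mol above the separated molecules, in electronic energy at B3LYP-D3(BJ)/def2-SVP in the gas phase. For the two sides the calculation gives a reaction energy of -26.1 kcal/mol between the separate, relaxed molecules of the two sides, in electronic energy at B3LYP-D3(BJ)/def2-SVP in the gas phase.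

What happens when only the basis set changes? A second basis set with the same functional yields a barrier that comes to 9.7 kcal/mol above the separated molecules, in electronic energy at B3LYP-D3(BJ)/6-31G(d)//B3LYP-D3(BJ)/def2-SVP in the gas phase. The two sides then stand at a reaction energy of -26.2 kcal/mol between the separate, relaxed molecules of the two sides, in electronic energy at B3LYP-D3(BJ)/6-31G(d)//B3LYP-D3(BJ)/def2-SVP in the gas phase. Going from B3LYP-D3(BJ)/def2-SVP to B3LYP-D3(BJ)/6-31G(d)//B3LYP-D3(BJ)/def2-SVP, in electronic energy in the gas phase, moves the barrier, counted from the separated molecules, by 0.2 kcal/mol: the two values count as about the same. A third basis set with that functional yields a barrier that comes to 14.0 kcal/mol above the separated molecules, in electronic energy at B3LYP-D3(BJ)/def2-TZVP//B3LYP-D3(BJ)/def2-SVP in the gas phase. For the two sides it yields a reaction energy of -18.6 kcal/mol between the separate, relaxed molecules of the two sides, in electronic energy at B3LYP-D3(BJ)/def2-TZVP//B3LYP-D3(BJ)/def2-SVP in the gas phase. Going from B3LYP-D3(BJ)/def2-SVP to B3LYP-D3(BJ)/def2-TZVP//B3LYP-D3(BJ)/def2-SVP, in electronic energy in the gas phase, raises the barrier, counted from the separated molecules, by 4.1 kcal/mol.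

What happens under another functional? Paired with the second basis set, a new functional arrives at a barrier that comes to 12.5 kcal/mol above the separated molecules, in electronic energy at M06-2X/6-31G(d)//B3LYP-D3(BJ)/def2-SVP in the gas phase. The two sides here stand at a reaction energy of -32.1 kcal/mol between the separate, relaxed molecules of the two sides, in electronic energy at M06-2X/6-31G(d)//B3LYP-D3(BJ)/def2-SVP in the gas phase. Going from B3LYP-D3(BJ)/def2-SVP to M06-2X/6-31G(d)//B3LYP-D3(BJ)/def2-SVP, in electronic energy in the gas phase, raises the barrier, counted from the separated molecules, by 2.6 kcal/mol. The remaining level brings one further functional and yields a barrier that comes to 15.9 kcal/mol above the separated molecules, in electronic energy at ωB97M-V/def2-TZVP//B3LYP-D3(BJ)/def2-SVP in the gas phase. Its value for the two sides is a reaction energy of -29.5 kcal/mol between the separate, relaxed molecules of the two sides, in electronic energy at ωB97M-V/def2-TZVP//B3LYP-D3(BJ)/def2-SVP in the gas phase. Going from B3LYP-D3(BJ)/def2-SVP to ωB97M-V/def2-TZVP//B3LYP-D3(BJ)/def2-SVP, in electronic energy in the gas phase, raises the barrier, counted from the separated molecules, by 6.0 kcal/mol.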